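How evenly do four bond changes share one saddle point when a methyl group and a hydrogen atom are handed over inside the same ring of reacting atoms? The case is the rearrangement `[H]/N=C(C[N:8]([NH2:4])[CH3:3])/[CH:7]=[N:9]/[H]>>[H]/N=C(\C/[N:8]=[N:4]/[H])[CH:7]([NH2:9])[CH3:3]`, in which the reactant `[H]/N=C/C(CN(C)N)=N/[H]` gives the single product `[H]/N=N/C/C(=N\[H])C(C)N`.

The drawn structures fix what has to change. In the reactant N8 carries three substituents: the methyl carbon C3, the amino nitrogen N4, and a methylene group bonded to an imine carbon. That imine carbon is also bonded to C7, the carbon of a second imine whose nitrogen is N9. In the product the methyl group sits on C7 and the former H4 sits on N9. Two bonds break, N4-H4 and C3-N8. Two bonds form, N9-H4 and C3-C7. The remaining two bonds of the ring adjust: C7-N9 drops to a single bond, and N8-N4 rises to a double bond. The six reacting atoms, H4, N4, N8, C3, C7 and N9, close a ring at the transition state. What the drawings leave open is how the hydrogen shift and the methyl shift compare at that one geometry, and what the whole reorganisation costs.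

The distances come first. The calculation places N4-H4 at 1.17 Å and C3-N8 at 2.40 Å and N9-H4 at 1.42 Å and C3-C7 at 2.31 Å at the transition state. Distances to hydrogen and distances to carbon are awkward to set against each other directly. A common scale is needed; bond orders are Wiberg bond orders in the IAO basis and charges are IAO charges, at B3LYP-D3(BJ)/def2-SVP on the data set's geometries. How far has each breaking bond come on that scale? The calculation gives that N4-H4 stands at 36% of its change in bond order at the transition state, whereas C3-N8 stands at 67% of its change in bond order. For the two forming bonds it gives that N9-H4 stands at 34% of its change in bond order, and C3-C7 stands at 33% of its change in bond order. Which of the four stands apart? The calculation finds that at the transition state, C3-C7 is less advanced than C3-N8, while at the transition state, N4-H4, N9-H4 and C3-C7 are about equally far along. The two bonds that only change order are described by a bond order of 1.55 for C7-N9 at the transition state and a bond order of 1.50 for N8-N4. Does the methyl carbon, held by two partial bonds, carry charge at this geometry? The calculation assigns a charge of -0.50 e on C3. As to whether the saddle point sits nearer to one side, on average the four forming and breaking bonds stand at 42% of their change in bond order, and this is a central transition state.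

The cost is the remaining question, and a convention must precede it: energies are given in electronic energy at B3LYP-D3/TZVP in the gas phase, unless something else is named, and a barrier is counted from the reactant as the data set optimised it on its own. The energies are the RGD1 data set's own, at B3LYP-D3/TZVP; the set assigned the saddle point to this reaction with a trained classifier and reports no path followed from it at a DFT level; bond orders and charges are ours, at B3LYP-D3(BJ)/def2-SVP on the data set's geometries. The data set lists this step in the opposite direction: the side told here as the reactant is the one that it lists as the product, and the barrier told here is counted from the data set's own energies of the saddle point and of that side. For the step as written, the calculation gives a 64.8 kcal/mol barrier in electronic energy at B3LYP-D3/TZVP in the gas phase (above the reactant as the data set optimised it on its own). How do the two sides compare? The calculation gives a reaction energy of -6.6 kcal/mol in electronic energy at B3LYP-D3/TZVP in the gas phase (between the molecules of the two sides, each as the data set optimised it on its own). For the back reaction the calculation gives a 71.4 kcal/mol reverse barrier in electronic energy at B3LYP-D3/TZVP in the gas phase (above the product as the data set optimised it on its own).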